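`C/[CH:8]=[C:7](/NO)[C-:9]=[NH2+:4]`

Three carbons make up the ring in which the bonds of this step change: C7, C8 and C9. In the starting material `C/[CH:8]=[C:7](/NO)[C-:9]=[NH2+:4]` they form an open chain. C8 carries a methyl group and a hydrogen and is drawn with a double bond to C7. C7 carries the hydroxylamino group and is drawn with a single bond to C9. C9 bears a formal negative charge and is drawn with a double bond to N4, which holds two hydrogens and the formal positive charge. C8 and C9 are both attached to C7 and have no bond to each other.

In the product `C[CH:8]1[C:9]([NH2:4])=[C:7]1NO` the chain has become a ring of three carbons. C8-C9 forms, and it is the only new bond of the step. Around it the drawn double bonds move round. C8-C7 drops to a single bond. C7-C9 rises to a double bond. C9-N4 drops to a single bond, so N4 ends as a plain amino group and both formal charges are gone. Nothing breaks; the whole reaction reads `C/[CH:8]=[C:7](/NO)[C-:9]=[NH2+:4]>>C[CH:8]1[C:9]([NH2:4])=[C:7]1NO`.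

That leaves the things a drawing cannot tell. How high is the climb to the closed ring? Where on the way does the top lie? Do the four changes come in one go or in separate bursts? And how long is C8-C9 at each place along the way?

Two conventions are needed for this. For the bonds, by bond order is meant the Wiberg bond order in the IAO basis. For the energies, barriers are counted from the minimum at the reactant end of the path; unless something else is named they are given in electronic energy, in the gas phase, at B3LYP-D3(BJ)/def2-SVP.

Now the walk from the open chain toward the ring, with an eye on the gap between C8 and C9. 26% into the stretch of the path in which the bonds change, the electronic energy at B3LYP-D3(BJ)/def2-SVP in the gas phase stands at 15.5 kcal/mol above the minimum at the reactant end of the path; C8-C9 is 2.23 Å long (bond order 0.20).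

The next thing to look for is the summit. According to the calculation, the transition state comes at 57% of the stretch of the path in which the bonds change. At that place the gap between the two end carbons is again the thing to read: 57% into the stretch of the path in which the bonds change, the electronic energy at B3LYP-D3(BJ)/def2-SVP in the gas phase stands at 23.6 kcal/mol above the minimum at the reactant end of the path; C8-C9 is 1.92 Å long (bond order 0.52). As for how this summit sits between the two ends, judged by how far the bond changes have come, the transition state is central.

How much does the summit cost? The path itself has a barrier in electronic energy above the minimum at the reactant end of the path at B3LYP-D3(BJ)/def2-SVP in the gas phase that comes to 23.6 kcal/mol. A single-point energy on the same geometries yields a barrier in electronic energy above the minimum at the reactant end of the path at ωB97M-V/def2-TZVP//B3LYP-D3(BJ)/def2-SVP in the gas phase that comes to 25.2 kcal/mol.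

Then the question of how the changes are spread out. The computed answer is that along the path the bonds change in one stage. For the new bond on its own, C8-C9 reaches half of its change at 56% of the stretch of the path in which the bonds change.

What remains is the far side of the summit, where the three carbons settle into the ring, and the thing to check there is the length of the new bond and the energy at which the path arrives. 99% into the stretch of the path in which the bonds change, the electronic energy at B3LYP-D3(BJ)/def2-SVP in the gas phase stands at 12.7 kcal/mol above the minimum at the reactant end of the path; C8-C9 is 1.54 Å long (bond order 0.91).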